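The bonds to be made and broken are those that separate the two sides of `[CH:7]#[N+:1][CH2-:9].COC(=O)[C:2]#[N:4]>>COC(=O)[C:2]1=[N:4][CH2:9][N:1]=[CH:7]1`. The step drawn here, read from left to right, is a 1,3-dipolar cycloaddition of a nitrile ylide to a cyano group. Two molecules stand on the left. The nitrile ylide `[CH:7]#[N+:1][CH2-:9]` is a chain of three heavy atoms, with a formal positive charge on N1 and a formal negative charge on C9. Its partner `COC(=O)[C:2]#[N:4]` is a methyl ester whose carbonyl carbon carries the cyano group. One molecule stands on the right: `COC(=O)[C:2]1=[N:4][CH2:9][N:1]=[CH:7]1`, a five-membered ring with two ring nitrogens and no formal charge. Two bonds are new. C7-C2 joins the terminal carbon of the ylide, which bears one hydrogen, to the cyano carbon, which bears the ester group. C9-N4 joins the methylene end, with its two hydrogens, to the cyano nitrogen, which has no other substituent. No connection between two atoms is gone outright. What is lost is one bond from each triple bond: C2-N4 is triple on the left and double on the right, and the triple bond of the ylide is drawn as a double bond in the ring. For both reaction energies the reactant side's energy is taken off the product side's: a difference between the separate, relaxed molecules of the two sides; everything here is at B3LYP-D3(BJ)/def2-SVP in the gas phase, the geometries and harmonic frequencies too; throughout this class two molecules become one. This step has an electronic reaction energy of -67.3 kcal/mol; with zero-point energy it stands at -61.4 kcal/mol: a correction of +5.9 kcal/mol. The correction is a change in zero-point energy, the energy that every vibration keeps even at absolute zero: two molecules end as one, so free motion has turned into further vibrations, and the product side holds more zero-point energy. Whatever the class, over 30,156 computed steps in which two molecules become one, the largest with 28 non-hydrogen atoms, the corrections have +4.5 kcal/mol as their median, and four in five of them lie from +3.4 kcal/mol to +5.6 kcal/mol; for a similar step of a class not counted here the rule by the count of molecules says: add 4.5 kcal/mol to its electronic reaction energy; margin 1.1 kcal/mol. That count is mostly of cycloadditions, though, and a whole class of any kind can lie outside its margin. For the 54 steps counted in this class alone the correction has a median of +5.3 kcal/mol and spans +5.0 kcal/mol to +5.9 kcal/mol in four cases of five; this step's own correction lies at the upper end of that range. The reaction energy with zero-point energy of a further step of this class is estimated as its electronic reaction energy plus 5.3 kcal/mol, the margin being 0.6 kcal/mol (how far that range reaches from its median: at least four in five of the counted steps stay within that margin); it is the correction's spread that the margin measures: how accurate the reaction energy is at this level is another matter. On this step the rule by the count of molecules gives -62.8 kcal/mol against -61.4 kcal/mol computed: 1.4 kcal/mol apart, outside the count's margin of 1.1 kcal/mol. The class's rule on this step: -67.3 kcal/mol plus 5.3 kcal/mol gives -62.0 kcal/mol, which lies 0.6 kcal/mol from the computed -61.4 kcal/mol, inside the class's margin of 0.6 kcal/mol; of the two the class's rule lands nearer.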